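How far does the barrier of this ring closure move when one group on the alkyne is exchanged for another?

The fluoro member is drawn as `C/[N+:8]([CH2-:2])=[CH:10]/[C:4](C)=O.FC[C:1]#[CH:9]>>C[N:8]1[CH2:2][C:1](CF)=[CH:9][C@H:10]1[C:4](C)=O`. The trifluoromethyl member starts from the same nitrogen compound, `[CH2-:2]/[N+:8](C)=[CH:10]\[C:4](C)=[O:6]`, and takes `FC(F)(F)C[C:1]#[CH:9]` as its alkyne. In the nitrogen compound, C2 is the methylene carbon on N8, and C10 is the other carbon on N8 that takes part, carrying the ketone carbon C4. Two bonds form, C2-C1 and C10-C9. The product, `CC(=O)[C@@H]1C=C(CF)CN1C`, holds a five-membered ring with nitrogen in it.

Where does the exchange sit? It sits directly on C1, an atom that gains a bond. In the fluoro member, C1 carries a methylene with one fluorine on it. In the trifluoromethyl member, C1 carries a methylene with a trifluoromethyl group on it. C9, the other alkyne carbon, carries a hydrogen in both, and the exchange touches neither C2 nor C10.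

Three things are open. What happens to the barrier? What happens at C2-C1, the new bond on the carbon with the varied group? And what happens at C10-C9, on the carbon with the hydrogen?

The barrier comes first. What follows is electronic energy at ωB97M-V/def2-TZVP on geometries from B3LYP-D3(BJ)/def2-SVP in the gas phase, with each barrier counted from the separated molecules, wherever nothing else is named. In the calculation, going from the trifluoromethyl member to the fluoro member lowers the barrier in electronic energy above the separated molecules at ωB97M-V/def2-TZVP//B3LYP-D3(BJ)/def2-SVP in the gas phase by 1.4 kcal/mol, from 5.3 kcal/mol to 3.9 kcal/mol.

Now the two transition states, with C2-C1 as the bond to ask about and C10-C9 as the next one. Charges are IAO charges and bond orders are Wiberg bond orders in the IAO basis, at B3LYP-D3(BJ)/def2-SVP. How far has each bond come in each member, and what charge do the four carbons that form the new bonds carry? Set side by side, the two members are about the same in the share of its change in bond order that C10-C9 has made, the share of its change in bond order that C2-C1 has made, the charge on C10, the charge on C2, the charge on C9 and the charge on C1, all at the transition state.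

How do the two new bonds stand to each other within one member? At the transition state of the fluoro member, C2-C1 and C10-C9 are about equally far along.

Where on the path does the saddle point lie? The transition state is early in both members.

Where does the step end? With the ring closed, the reaction energy in electronic energy between the separate, relaxed molecules of the two sides at ωB97M-V/def2-TZVP//B3LYP-D3(BJ)/def2-SVP in the gas phase for the trifluoromethyl member, -72.8 kcal/mol, and that for the fluoro member, -73.5 kcal/mol, are about the same.

What do the two barriers look like at the level that produced the geometries? In the calculation, the barrier in electronic energy above the separated molecules at B3LYP-D3(BJ)/def2-SVP in the gas phase for the trifluoromethyl member, 1.5 kcal/mol, and that for the fluoro member, 1.0 kcal/mol, are about the same.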